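In `[CH2:9]=[S+:7][O-:5].CC(C)(C)C(=O)[CH:6]=[CH2:8]>>CC(C)(C)C(=O)[C@@H:6]1[O:5][S:7][CH2:9][CH2:8]1` the new bonds are C9-C8 and O5-C6. C9-S7 and C8-C6 each drops to a single bond. The step drawn here, read from left to right, is a 1,3-dipolar cycloaddition of a sulfine (a thiocarbonyl oxide) to an alkene. The sulfine `[CH2:9]=[S+:7][O-:5]` is a chain of three heavy atoms: the methylene carbon C9 is double-bonded to S7, which carries a formal positive charge, and S7 is singly bonded to O5, which carries a formal negative charge. The alkene `[CH2:8]=[CH:6]C(=O)C(C)(C)C` is an enone: its terminal methylene carbon is C8, and its other alkene carbon, C6, bears one hydrogen and a carbonyl group whose carbon also holds a tert-butyl group. The product `CC(C)(C)C(=O)[C@H:6]1[CH2:8][CH2:9][S:7][O:5]1` is a neutral molecule with a saturated five-membered ring made up of O5, S7, C9, C8 and C6. In this ring S7 has two neighbours, O5 and C9, and neither S7 nor O5 carries a formal charge. C9 and C8 are both methylene carbons. C6 is a stereocentre, drawn as one enantiomer, and carries the ring atoms O5 and C8, one hydrogen and the tert-butyl carbonyl group. The geometries come from B3LYP-D3(BJ)/def2-SVP and stay the same at both levels; the energies are electronic, in the gas phase; by reaction energy is meant the difference between the separate, relaxed molecules of the two sides. From B3LYP-D3(BJ)/def2-SVP to B3LYP-D3(BJ)/def2-TZVP this step's reaction energy goes from -46.1 kcal/mol to -27.3 kcal/mol; the shift is +18.8 kcal/mol. In this class, with 512 steps counted, the median shift is +18.3 kcal/mol and eight of ten fall between +17.3 kcal/mol and +19.8 kcal/mol; among those counted, this step lies inside that span. For a further step in this class, add 18.3 kcal/mol to its reaction energy at B3LYP-D3(BJ)/def2-SVP to estimate the one at B3LYP-D3(BJ)/def2-TZVP, usually to within 1.5 kcal/mol (how far the span above reaches from its median); the margin is on the shift between the two levels alone, not on how accurate either level is. On this step: -46.1 kcal/mol plus 18.3 kcal/mol gives -27.8 kcal/mol; at B3LYP-D3(BJ)/def2-TZVP the calculation gives -27.3 kcal/mol, a gap of 0.5 kcal/mol, inside the margin.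

How often such an estimate holds was counted on some computed cases of the class; for further cases it may hold less often.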